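Start with `C[CH2:8][C:1](C)(N)[CH:9]=O>>C/[CH:8]=[C:1](/C)N.O=[CH2:9]`. C9-H8 has to form, and C8-H8 and C1-C9 have to break. C1-C8 rises to a double bond.

Reading the drawing the way I read any substrate: C1 carries a methyl group, an amino group, the aldehyde carbon C9 and the carbon C8. C8 carries a methyl group and two hydrogens, one of them H8, the atom that has to move. H8 travels from C8 across to C9, and C9 parts from C1 with its oxygen and with H8 on board. One molecule becomes two: `C=O`, which is formaldehyde, and `C/[CH:8]=[C:1](/C)N`, which keeps the amino group and the methyl group on C1.

At the saddle point the reacting atoms C1, C8, H8 and C9 form a ring of four atoms. That saddle point and the minima on both sides were optimised at B3LYP-D3(BJ)/def2-SVP in the gas phase. Every other level here is a single point on those same structures. For someone who makes molecules, two plain questions are open. How high is the barrier at each level? And how far does each figure sit from the one at the level of the geometry?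

Energies are given in electronic energy at B3LYP-D3(BJ)/def2-SVP in the gas phase, unless something else is named, and a barrier is counted from the minimum at the reactant end of the path. The step from `CCC(C)(N)C=O` carries a 72.6 kcal/mol barrier in electronic energy above the minimum at the reactant end of the path at B3LYP-D3(BJ)/def2-SVP in the gas phase. The first single point returns a 72.2 kcal/mol barrier in electronic energy above the minimum at the reactant end of the path at B3LYP/def2-SVP//B3LYP-D3(BJ)/def2-SVP in the gas phase. Next comes a 74.4 kcal/mol barrier in electronic energy above the minimum at the reactant end of the path at M06-2X/def2-TZVP//B3LYP-D3(BJ)/def2-SVP in the gas phase. The third single point gives a 75.2 kcal/mol barrier in electronic energy above the minimum at the reactant end of the path at ωB97M-V/def2-TZVP//B3LYP-D3(BJ)/def2-SVP in the gas phase.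

Now the other end of the path. The step comes with a reaction energy of 18.8 kcal/mol in electronic energy between the minima at the two ends of the path at B3LYP-D3(BJ)/def2-SVP in the gas phase. The first single point returns a reaction energy of 18.0 kcal/mol in electronic energy between the minima at the two ends of the path at B3LYP/def2-SVP//B3LYP-D3(BJ)/def2-SVP in the gas phase. Next comes a reaction energy of 20.2 kcal/mol in electronic energy between the minima at the two ends of the path at M06-2X/def2-TZVP//B3LYP-D3(BJ)/def2-SVP in the gas phase. The third single point gives a reaction energy of 21.4 kcal/mol in electronic energy between the minima at the two ends of the path at ωB97M-V/def2-TZVP//B3LYP-D3(BJ)/def2-SVP in the gas phase.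

That leaves the distance of each barrier from the figure at the level of the geometry, taken in the same order. For the first single point, going from B3LYP-D3(BJ)/def2-SVP to B3LYP/def2-SVP//B3LYP-D3(BJ)/def2-SVP, in electronic energy in the gas phase, moves the barrier, counted from the minimum at the reactant end of the path, by 0.3 kcal/mol, which counts as about the same. For the second, going from B3LYP-D3(BJ)/def2-SVP to M06-2X/def2-TZVP//B3LYP-D3(BJ)/def2-SVP, in electronic energy in the gas phase, raises the barrier, counted from the minimum at the reactant end of the path, by 1.8 kcal/mol. For the third, going from B3LYP-D3(BJ)/def2-SVP to ωB97M-V/def2-TZVP//B3LYP-D3(BJ)/def2-SVP, in electronic energy in the gas phase, raises the barrier, counted from the minimum at the reactant end of the path, by 2.7 kcal/mol.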